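How do these two molecules join up, and how high is the barrier to it?

Let us begin with the bonds. In `CC[N+:1](=[CH2:9])[O-:2].O=C1OC[CH:8]=[CH:6]1>>CC[N:1]1[CH2:9][C@@H:6]2C(=O)OC[C@@H:8]2[O:2]1`, two bonds have to be made, C9-C6 and O2-C8, and none has to be broken outright. Now look at the left side. One molecule brings a chain of three atoms, C9, N1 and O2. C9 is a methylene end joined to N1 by a double bond, N1 carries an ethyl group and a formal positive charge, and O2 is bonded to N1 alone and carries a formal negative charge. The other molecule is a lactone, a ring of five atoms: the carbonyl carbon, the ring oxygen, a methylene, C8 and C6. C6 and C8 are joined by the ring's double bond. C6 stands next to the carbonyl carbon, and C8 stands next to the methylene.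

Read across to the right side. C9 ends up on C6, and O2 ends up on C8. In the same step C9-N1 drops to a single bond, and C6-C8 drops to a single bond. N1 now has three single bonds, to the ethyl group, C9 and O2, and neither N1 nor O2 carries a formal charge. The atoms N1, C9, C6, C8 and O2 make up a new ring, which shares C6-C8 with the lactone ring. C6 and C8 each keep one hydrogen and are drawn with defined stereochemistry. At the saddle point the reacting atoms form a ring of five atoms, in the endo arrangement. What remains is the height of that saddle point.

Energies are electronic, at B3LYP-D3(BJ)/def2-SVP; the barrier is counted from the complex of the two partners; each number in a solvent rests on single points at the gas-phase geometries and is set against the gas phase; 0.5 kcal/mol or less counts as about the same. For this step the calculation finds a barrier of 14.8 kcal/mol in the gas phase. Acetonitrile raises the barrier by 0.1 kcal/mol in the conductor-like model and lowers it by 0.2 kcal/mol in SMD: both count as about the same as in the gas phase. Toluene leaves the barrier unchanged to the tenth of a kcal/mol in the conductor-like model and leaves it unchanged to the tenth of a kcal/mol in SMD: both count as about the same as in the gas phase. Acetonitrile and toluene leave the barrier about where the other does, 0.1 kcal/mol apart, both in the conductor-like model. By charge is meant the IAO charge. The labelled atoms are C9, N1 and O2 of the three-atom chain and C6 and C8 of the lactone ring: C9-C6 and O2-C8 form at them, C9-N1 and C6-C8 drop to single bonds, and N1-O2 is drawn single on both sides. The labelled atoms bear 0.33 e less charge, whatever its sign, at the transition state than at the reactant end of the path. In every 100 steps computed alike whose labelled atoms bear over 0.10 e less charge, signs aside, at the transition state, acetonitrile in the conductor-like model lowers the barrier in 31, raises it in 33 and leaves it about the same in 36: this step belongs to the 36 with about the same barrier; in SMD acetonitrile leaves this step's barrier about the same.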